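Question: how high is the barrier for the step `C[CH:5](C)[C@:2](C)(N)[CH2:1][OH:3]>>C[CH:5](C)[CH2:1][C@:2](C)(N)[OH:3]`, and what does its transition state look like?

The forecaster could see the two structures, `CC(C)[C@](C)(N)CO` and `CC(C)C[C@](C)(N)O`, the four bonds that change, and the method that was to be used. It could see no energy, no distance and no bond order from the calculation.

The structures themselves say this much. C2 carries a methyl group, an amino group, the isopropyl carbon C5 and the methylene carbon C1. C1 carries the hydroxyl oxygen O3. In the product the isopropyl group stands on C1 and the hydroxyl group stands on C2. C2-C5 breaks and C1-O3 breaks. C5-C1 forms and C2-O3 forms. Nothing is added and nothing is split off, so reactant and product are isomers. The reacting atoms C1, C2, O3 and C5 make a ring of four atoms at the transition state.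

The forecaster reasoned that two groups would have to cross the same carbon-carbon axis in a single neutral event. It reasoned that such an exchange could not spread its electron reorganisation over a cyclic array of pi electrons, and that the carbon-oxygen bond to be broken should be strong and directional. A very high barrier was therefore expected. The forecaster thought that some polar character would help. It pictured a hydroxide-like oxygen bridging toward an electron-deficient C2. The amino and methyl groups on C2 were expected to donate into that centre. The branched C5 was expected to migrate reasonably well, since the forecaster thought that it could carry some positive charge while bridging. These effects should pull the barrier down, the forecaster judged, though it expected the result to stay outside the thermally accessible range.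

For the geometry, the forecaster expected both migrating groups to be bridging, with no bond wholly made or wholly broken. C2-C5 should then be stretched beyond a single bond, and C2-O3 should be considerably longer than a normal carbon-oxygen bond. The forecaster assumed that reactant and product would be of almost equal stability and that the exchange would be symmetric in kind. It concluded that the transition state should lie midway along the path.

Now the calculation, beginning with the geometry. The carbon-carbon bond to be given up starts with a C2-C5 distance of 1.56 Å at the reactant end of the path. The optimised saddle point has a C2-C5 distance of 2.36 Å at the transition state. The forecast of 2.10 Å for C2-C5 is 0.26 Å shorter than the calculated value.

The new carbon-oxygen bond ends with a C2-O3 distance of 1.44 Å at the product end of the path. At the saddle point the structure shows a C2-O3 distance of 2.34 Å at the transition state. On this distance, the forecast of 2.00 Å for C2-O3 is 0.34 Å shorter than the calculated value.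

The other two bonds of the ring complete the geometry, with a C5-C1 distance of 2.12 Å and a C1-O3 distance of 1.98 Å.

How far has each bond come? A note on the quantities used: the bond orders are of Wiberg's kind, in the IAO basis and the charges are IAO charges, at B3LYP-D3(BJ)/def2-SVP. Of the two bonds being given up, C2-C5 has covered 79% of the way to its product bond order at the transition state, and C1-O3 has covered 67% of the way to its product bond order. Of the two being made, C5-C1 has covered 40% of the way to its product bond order, and C2-O3 has covered 10% of the way to its product bond order. Over the whole ring, the four forming and breaking bonds have made 49% of their change in bond order on average. As to where the saddle point stands on the path, the blind forecast that the transition state would be central holds: the transition state is central.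

Last, the energies. A word on convention: what follows is electronic energy at M06-2X/def2-TZVP on geometries from B3LYP-D3(BJ)/def2-SVP in the gas phase wherever nothing else is named, with each barrier counted from the minimum at the reactant end of the path. Between the two isomers the computed profile has a reaction energy of -5.9 kcal/mol in electronic energy between the minima at the two ends of the path at M06-2X/def2-TZVP//B3LYP-D3(BJ)/def2-SVP in the gas phase. At this level the step is more downhill than the forecaster's guess of almost equal stability implied. The climb to the four-membered saddle point is a barrier in electronic energy above the minimum at the reactant end of the path at M06-2X/def2-TZVP//B3LYP-D3(BJ)/def2-SVP in the gas phase that comes to 94.7 kcal/mol. The blind forecast of 60.0 kcal/mol for the barrier in electronic energy above the minimum at the reactant end of the path at M06-2X/def2-TZVP//B3LYP-D3(BJ)/def2-SVP in the gas phase lies 34.7 kcal/mol under the calculated value.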